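The question is how high the barrier of the step `CC(C)(C)[N+:1](=[CH2:5])[O-:8].FC(F)(F)C(F)(F)[CH:7]=[CH2:6]>>CC(C)(C)[N:1]1[CH2:5][C@H:7](C(F)(F)C(F)(F)F)[CH2:6][O:8]1` stands, how long its two forming bonds are at the transition state, and where on the path that transition state lies. The forecaster could see the structures, the bonds that change, the level, the medium and what was asked. The forecaster could see no number of the calculation.

As drawn, from left to right, this step is a 1,3-dipolar cycloaddition of a nitrone to an alkene. Partner A is `[CH2:5]=[N+:1]([O-:8])C(C)(C)C`, which bears N1, C5 and O8, and partner B is `[CH2:6]=[CH:7]C(F)(F)C(F)(F)F`, which bears C6 and C7. In partner A, N1 carries a tert-butyl group, a double bond to C5 and a single bond to O8. N1 bears the formal positive charge and O8 the formal negative one. In partner B, C7 carries the pentafluoroethyl group and a double bond to the terminal methylene end C6. Two bonds form, C5-C7 and O8-C6. C5-N1 drops to a single bond, and C7-C6 drops to a single bond. The product is a ring of five atoms, N1, C5, C7, C6 and O8, in which N1 keeps its tert-butyl group and C7 keeps its pentafluoroethyl group. The formal charges on N1 and O8 are gone in the product.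

From these structures the forecaster reasoned that the pentafluoroethyl group would lower the acceptor orbital of the alkene. It expected a favourable electronic interaction from that. The forecaster argued that bringing two molecules together would add an entropic penalty to the free energy. The forecaster inferred a figure for the free-energy barrier from these points. The forecaster pictured both new bonds as stretched relative to their product lengths. The forecaster expected the group on C7 to push C5-C7 somewhat longer than in a simple case. O8-C6, at the terminal carbon, should be the shorter of the two. The forecaster concluded that the transition state should be central.

First, the geometry: how long are the two new bonds at the transition state? The optimised transition state has C5-C7 measuring 2.18 Å at the transition state. The forecast of 2.25 Å for C5-C7 turned out 0.07 Å too long, which counts as a hit. The new carbon-oxygen bond comes with O8-C6 measuring 2.02 Å. The forecast of 2.05 Å for O8-C6 turned out 0.03 Å too long, which counts as a hit. For comparison, the ring of the product has C5-C7 measuring 1.55 Å at the product end of the path and O8-C6 measuring 1.43 Å.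

By bond order is meant the Wiberg bond order in the IAO basis, by charge the IAO charge, at B3LYP-D3(BJ)/def2-SVP. How far have the new bonds come? In these terms the calculation assigns a C5-C7 bond order of 0.39 at the transition state and an O8-C6 bond order of 0.42. C5-C7 has covered 40% of the way to its product bond order, and O8-C6 has covered 43% of the way to its product bond order. On average the two forming bonds stand at 41% of their change in bond order. The blind forecast that the transition state would be central holds: the saddle point is central. The path has a single stage, and along the path O8-C6 and C5-C7 change together. In the bonds that the partners bring along, the transition state shows a C5-N1 bond order of 1.39 at the transition state, a C7-C6 bond order of 1.46 and an N1-O8 bond order of 1.20.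

What happens to the charge? Between the two partners, partner A has given up 0.07 e of charge at the transition state, and partner B has taken up 0.07 e of charge at the transition state. Atom by atom, the oxygen shows O8 with a charge of -0.52 e at the reactant end of the path and O8 with a charge of -0.41 e at the transition state. For the separated partners, the gap from the HOMO of partner B to the LUMO of partner A at B3LYP-D3(BJ)/def2-SVP, 7.9 eV, is larger than the gap from the HOMO of partner A to the LUMO of partner B at B3LYP-D3(BJ)/def2-SVP, 5.0 eV.

Which energies go with this structure? Unless something else is named, an energy here is a free energy (harmonic, 1 atm) at ωB97M-V/def2-TZVP on geometries from B3LYP-D3(BJ)/def2-SVP in the gas phase and a barrier is counted from the separated molecules. The two partners must first be bent into shape, and the electronic distortion energy of partner A at B3LYP-D3(BJ)/def2-SVP in the gas phase, 12.7 kcal/mol, is larger than that of partner B, 10.4 kcal/mol. The 12.7 kcal/mol of electronic energy to distort partner A, the 10.4 kcal/mol of electronic energy to distort partner B and the electronic interaction energy of -20.4 kcal/mol between them add up to the barrier of 2.7 kcal/mol in electronic energy above the separated molecules at B3LYP-D3(BJ)/def2-SVP in the gas phase. Between the two ends of the path lies a reaction energy of -17.2 kcal/mol at ωB97M-V/def2-TZVP//B3LYP-D3(BJ)/def2-SVP in the gas phase, in free energy (harmonic, 1 atm), between the separate, relaxed molecules of the two sides. The barrier asked about is the one in free energy. On the geometries optimised at B3LYP-D3(BJ)/def2-SVP, the saddle point's and those of the minima on both sides, the barrier in free energy (harmonic, 1 atm) above the separated molecules in the gas phase comes to 18.2 kcal/mol at B3LYP-D3(BJ)/def2-SVP, 18.1 kcal/mol at B3LYP-D3(BJ)/6-31G(d), 18.9 kcal/mol at M06-2X/6-31G(d), 23.9 kcal/mol at ωB97X-D/6-311+G(d,p) and 23.8 kcal/mol at ωB97M-V/def2-TZVP. The blind forecast of 27.5 kcal/mol for the barrier in free energy (harmonic, 1 atm) above the separated molecules at ωB97M-V/def2-TZVP//B3LYP-D3(BJ)/def2-SVP in the gas phase turned out 3.7 kcal/mol too high.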